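Let us begin with what is drawn on the board: `c1(C)nc2c(cccc2O[CH2:6]Oc2cccc3c2nc(C)cc3)cc1.O=C1[N:9]([O:4])C(=O)c2c1cccc2>>c1c(c2nc(C)ccc2cc1)O[CH:6]Oc1c2nc(C)ccc2ccc1.c1c2C([N:9](C(c2ccc1)=O)[OH:4])=O`. In the substrate a methylene carbon, C6, joins two oxygens, and each of those oxygens sits on a quinoline ring that bears a methyl group. H6 is one of the two hydrogens on C6. In the phthalimide oxyl, N9 sits between two carbonyl groups and carries O4, the atom drawn as the radical. On the right of the arrow, the former H6 is bonded to O4 and C6 is the radical centre. The C6-H6 bond breaks and the H6-O4 bond forms.

In kind, the step is a hydrogen atom transfer to the phthalimide N-oxyl radical.

Now we take the structures alone, as a forecaster did. The forecaster saw the drawings, the changing bonds, the method and what was asked, but no number. The forecaster reasoned that the lone pairs on the two flanking oxygens would weaken the C6-H6 bond by stabilising the developing carbon radical. It assumed that the second oxygen would add a smaller benefit than the first. The forecaster thought the new oxygen-hydrogen bond would be fairly weak for such a bond, because delocalisation between nitrogen and oxygen should stabilise the oxyl. It concluded that the carbon-hydrogen bond would be slightly stronger than the bond formed and that the step would be mildly uphill. The forecaster expected charge to flow from the acetal carbon toward the electrophilic oxyl, and it reasoned that this would ease the barrier. The forecaster expected the loss of zero-point energy in the stretching mode to help as well. The forecaster reasoned that a mildly uphill step should have a slightly late transition state with H6 nearer O4 than C6. It assumed that an oxygen-hydrogen bond would be intrinsically shorter than a carbon-hydrogen bond.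

We draw a line under that and turn to the calculation, where the measure is gas-phase free energy (1 atm, 298 K, Grimme's treatment of low modes), from the complex of the two partners. OrbMol v2 (a neural network potential) provided the coordinates and energies. The potential approximates ωB97M-V with def2-TZVPD. A small network taught on like steps at the potential's target DFT level adjusted the electronic energies and left the geometries unchanged.

The calculation assigns this step a barrier of 19.1 kcal/mol. The blind guess of 13.0 kcal/mol for the barrier lay 6.1 kcal/mol too low. For the balance of the step as drawn, we write beside it an 11.6 kcal/mol reaction energy between the minima at either end, with the products still together as one complex. Just one starting arrangement and conformer of the partners was followed.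

Next come the distances, and we begin inside the oxyl, with N9-O4 at 1.25 Å at the reactant end, N9-O4 measuring 1.33 Å in the transition state and N9-O4 measuring 1.36 Å at the end of the path. At the carbon we put up C6-H6 measuring 1.10 Å at the reactant end of the path and C6-H6 measuring 1.29 Å at the saddle. The guess of 1.31 Å for C6-H6 turned out 0.02 Å too long. On the oxygen side our board carries H6-O4 measuring 0.99 Å at the path's product end and H6-O4 measuring 1.27 Å in the transition state. The forecast of 1.20 Å for H6-O4 lay 0.07 Å too short. The thermal terms were taken from the uncorrected potential.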